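The reactant `N#Cc1ccc([C@@H:9]([O:8][CH:5]=[CH2:3])[CH:2]=[CH2:6])cc1` is an allyl vinyl ether. Its central atom is C9, a carbon that carries four different partners: a hydrogen, the ether oxygen O8, the vinyl group that begins at C2, and a benzene ring bearing a cyano group at the position opposite C9. The oxygen O8 is bonded on its other side to C5, which is doubly bonded to the terminal methylene C3. The vinyl group on C9 ends in the terminal methylene C6. Read from one terminus to the other, the chain runs C3, C5, O8, C9, C2, C6, and the two ends are unconnected in the drawing.

The product `N#Cc1ccc(/[CH:9]=[CH:2]/[CH2:6][CH2:3][CH:5]=[O:8])cc1` is an aldehyde whose chain ends in a styrene-type double bond. Setting the two drawings side by side gives the list of changes. C3-C6 forms. O8-C9 breaks. C5-O8 rises to a double bond, which is the aldehyde carbonyl, and C9-C2 rises to a double bond next to the aryl ring. C3-C5 drops to a single bond, and C2-C6 drops to a single bond. In the computed transition state the reacting atoms form a ring of six atoms, of chair shape.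

The drawings leave several things open. Where on the path does the transition state lie? How high is the barrier? Do the carbon-carbon bond and the carbon-oxygen bond change in step, or does one of them run ahead of the other?

Two conventions are needed for what follows. On the quantities that describe the bonds, the charges are IAO charges and the bond orders are of Wiberg's kind, in the IAO basis. On the energies, unless something else is named, an energy here is an electronic energy at B3LYP-D3(BJ)/def2-SVP in the gas phase, and a barrier is counted from the minimum at the reactant end of the path.

The place to begin is the reactant end of the path, with attention to the distance between the two methylene termini and to the ether bond at the benzylic carbon. In the calculation, 3% into the stretch of the path in which the bonds change, the electronic energy at B3LYP-D3(BJ)/def2-SVP in the gas phase stands at 10.8 kcal/mol above the minimum at the reactant end of the path; C3-C6 is 2.87 Å long (bond order 0.03), O8-C9 is 1.48 Å long (0.86).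

The next matter is the position of the saddle point, and here the transition state comes at 41% of the stretch of the path in which the bonds change. The optimised saddle point corresponds to a 22.8 kcal/mol barrier in electronic energy above the minimum at the reactant end of the path at B3LYP-D3(BJ)/def2-SVP in the gas phase. A single-point evaluation on the same geometry yields a 29.0 kcal/mol barrier in electronic energy above the minimum at the reactant end of the path at ωB97M-V/def2-TZVP//B3LYP-D3(BJ)/def2-SVP in the gas phase.

Beyond the saddle point, the same two bonds are again the ones to inspect, now on the product side of the path. There, 76% into the stretch of the path in which the bonds change, the electronic energy at B3LYP-D3(BJ)/def2-SVP in the gas phase stands at 9.5 kcal/mol above the minimum at the reactant end of the path; C3-C6 is 2.01 Å long (bond order 0.70), O8-C9 is 2.27 Å long (0.10).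

What remains is the sequence of the two events, and the computed bond orders settle it: along the path C3-C6 lags behind O8-C9.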